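`O=[N+]([O-])c1ccc([C:9]([O:5][CH2:1][CH:6]=[CH2:7])=[S:3])cc1>>O=[N+]([O-])c1ccc([C:9](=[O:5])[S:3][CH2:7][CH:6]=[CH2:1])cc1`

`CC(C)[C:9]([O:5][CH2:1][CH:6]=[CH2:7])=[S:3]>>CC(C)[C:9](=[O:5])[S:3][CH2:7][CH:6]=[CH2:1]`

Taken from left to right as drawn, the one reaction is a [3,3] rearrangement of an O-allylic thiono compound to the S-allylic thiolo compound, drawn as one step and so is the other.

The 4-nitrophenyl member and the isopropyl member share one reacting framework: a carbon C9 bonded to O5 and S3, and an allyl chain of the three carbons C1, C6 and C7. On the left-hand side of each, S3 is doubly bonded to C9, O5 is singly bonded to C9, and O5 carries the chain through its methylene carbon C1; the chain ends in the double bond C6-C7, with C7 as the terminal methylene carbon. On the right-hand side of each, the chain is bonded to S3 through C7, and C1 is the terminal carbon. The right-hand side has the new S3-C7 bond, and O5-C1 breaks. C9-O5 rises to a double bond, and S3-C9 drops to a single bond. Within the chain, C1-C6 rises to a double bond, and C6-C7 drops to a single bond. The one group that changes from one member to the other is the substituent on C9: a 4-nitrophenyl group in the 4-nitrophenyl member, an isopropyl group in the isopropyl member. On both sides of each reaction this group is bonded directly to C9, an atom whose bonds to O5 and S3 change. In the 4-nitrophenyl member, a ring carbon is the point of attachment, and the nitro group stands para to it on the ring. In the isopropyl member, the central carbon of the group is the point of attachment, and it carries two methyl groups.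

The four numbers rest on the structures optimised at B3LYP-D3(BJ)/def2-SVP, on which the harmonic frequencies are computed at the same level; the level B3LYP-D3(BJ)/def2-SVP and the gas phase are common to the four reaction energies; two reaction energies within 1.0 kcal/mol of each other are too close to call; otherwise the more negative one is named as the lower; a reaction energy is, for both members, the difference between the reactant and the product, each at its lowest located minimum, left-hand side subtracted from right-hand side; free energy is meant at 298.15 K, with each molecule as an ideal gas at 1 atm.

In electronic energy, -10.5 kcal/mol is computed as the reaction energy of the 4-nitrophenyl member, -12.3 kcal/mol as that of the isopropyl member; the two differ by 1.8 kcal/mol, with the isopropyl member the lower.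

For the reaction energy in free energy the calculation returns -11.5 kcal/mol for the 4-nitrophenyl member and -13.9 kcal/mol for the isopropyl member; the two differ by 2.4 kcal/mol, with the isopropyl member the lower.

Run the isopropyl member's reaction forwards and the 4-nitrophenyl member's backwards, on paper: the energy of that exchange is the isopropyl member's reaction energy less the 4-nitrophenyl member's.

The step from electronic energy to free energy changes the reaction energy of the 4-nitrophenyl member by -1.0 kcal/mol and that of the isopropyl member by -1.6 kcal/mol; with its sign, the difference is -1.8 kcal/mol before and -2.4 kcal/mol after the change, 0.6 kcal/mol apart.

The count for this class covers 143 pairs built from 121 reactions: one reaction energy shifts by 0.8 kcal/mol and a pair's difference by 0.5 kcal/mol (median sizes); in eight pairs out of ten the difference changes by 1.2 kcal/mol at most; of 64 pairs with a lower member in electronic energy, that member is still the lower in free energy in 47, the other one in 1, and the call is too close in 16; this pair is part of that count.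

If the pair is a new one of this class, no correction is applied: the difference in electronic energy is taken over in free energy, and eight times out of ten that misses by 1.2 kcal/mol or less; the ranking is kept in 47 of 64 ranked pairs; for a single reaction energy the median shift is 0.8 kcal/mol, above the difference's 0.5 kcal/mol yet under two times that; the 1.2 kcal/mol reflects how the differences scatter, not how accurate the harmonic treatment is.

Held against that rule, this pair's difference changes by 0.6 kcal/mol, within the rule's 1.2 kcal/mol; and the isopropyl member keeps the lower reaction energy from electronic energy to free energy.

How often such an estimate holds was counted on some computed cases of the class; for further cases it may hold less often.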